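How far along its path does the saddle point of this step lie, and where does that place stand among the steps of its class? At the reactant end of the path, before any bond has started to change, there are two separate molecules, and the reaction as drawn is `C/[N+:4]([CH2-:9])=[CH:8]/C#N.CC(=O)[C:2](C)=[CH2:5]>>CC(=O)[C@:2]1(C)[CH2:9][N:4](C)[C@H:8](C#N)[CH2:5]1`. As drawn, from left to right, this step is a 1,3-dipolar cycloaddition of an azomethine ylide to an alkene.

The ylide is `C/[N+:4]([CH2-:9])=[CH:8]/C#N`. Its reacting atoms run C9, N4, C8, with N4 in the middle. C9 is a methylene end with a negative formal charge. N4 has a positive formal charge, carries a methyl group and is drawn with a double bond to C8. C8 holds one hydrogen and a cyano group, so the cyano group stands directly on a reacting carbon.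

The alkene is `CC(=O)[C:2](C)=[CH2:5]`. Its double bond joins C5, a methylene end with two hydrogens, to C2, which carries a methyl group and an acetyl group and has no hydrogen. The substituents of this double bond therefore all stand on C2, and the carbonyl carbon of the acetyl group is a direct neighbour of that reacting atom.

Two new carbon-carbon bonds are needed. C8-C5 forms between the carbon bearing the cyano group and the methylene end of the alkene. C9-C2 forms between the methylene end of the ylide and the carbon bearing the methyl and acetyl groups. C5-C2 drops to a single bond, and so does N4-C8. C9-N4 is drawn as a single bond on both sides of the arrow.

The product is `CC(=O)[C@:2]1(C)[CH2:9][N:4](C)[C@H:8](C#N)[CH2:5]1`. Its drawn ring has five members, one of them nitrogen. Going round it, C2 is bonded to C9, C9 to N4, N4 to C8, C8 to C5, and C5 back to C2. The formal charges on N4 and C9 are absent from this structure. N4 keeps its methyl group, C8 keeps its hydrogen and cyano group, and C2 keeps its methyl and acetyl groups, so that C5 stands as a methylene group between the two substituted carbons. The product is drawn with a defined configuration at C2 and at C8.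

The path runs from a saddle point of exo shape, with the acetyl carbonyl group s-trans to the C5-C2 double bond, down to these two ends. At B3LYP-D3(BJ)/def2-SVP in the gas phase: electronic energies, counted from the complex of the two partners; a bond's progress is the share made of its change in Wiberg bond order between the path's two ends. The barrier comes to 6.7 kcal/mol, the reaction energy to -38.4 kcal/mol. The saddle point has C8-C5 at 2.35 Å (bond order 0.32) and C9-C2 at 2.37 Å (bond order 0.27). There the two forming bonds have come 29% of their way on the mean; in its class, 258 steps computed alike, the median is 27% and eight of ten lie between 20% and 30%: this step lies at the upper edge of that span, within a point of its end. Up to a reaction energy of -43.0 kcal/mol, their median, these steps make up the more downhill half, with saddle points at a median of 26%; the other half at 27%: within a point of each other: in this class the two halves do not part; this step is of the less downhill half. Its class beside two others computed alike, in the order of their median reaction energies; each gives that median and the median of how far the bonds have come at the saddle points: this step's own class, 258 steps: -43.0 kcal/mol, 27%; 209 steps of the kind a four-electron ring opening of a 2H-oxete: -27.6 kcal/mol, 48%; 409 steps of the kind a retro-hetero-Diels-Alder loss of carbon dioxide from a 3,6-dihydro-2-pyranone to a diene: -0.4 kcal/mol, 53%. In this step's class the bonds have come within 7 points of the class's median in eight of ten or more of the steps: so much to allow for on a next step of the class. For steps of this kind the more reliable ωB97M-V/def2-TZVP puts the reaction energy about 9 kcal/mol lower than B3LYP-D3(BJ)/def2-SVP does, which would make it about -47 kcal/mol for this step. At ωB97M-V/def2-TZVP the median reaction energy for this step's class would be about -52 kcal/mol in place of -43.0 kcal/mol.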